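Start with the open chain as drawn: `CO/[CH:4]=[CH:9]/COC/[CH:8]=[CH:7]/[CH:1]=[CH:2]/Cl>>CO[C@H:4]1[C@@H:9]2COC[C@H:8]2[CH:7]=[CH:1][C@H:2]1Cl`. A methoxy group sits on C4 and a chlorine sits on C2. C8 and C9 each carry a methylene end of an ether link, two methylene carbons around one oxygen, and that link ties the two reacting parts of the chain to each other. As drawn, from left to right, this step is an intramolecular Diels-Alder reaction. Two bonds form, C8-C9 and C2-C4, and the new bond C2-C4 joins the carbon bearing the chlorine to the carbon bearing the methoxy group. C7-C1 rises to a double bond, while C8-C7, C1-C2 and C9-C4 each drop to a single bond. The product has a six-membered carbon ring with a five-membered ring holding the oxygen fused onto it. The two rings meet at C8-C9, and at the saddle point this ring fusion is trans.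

How high is the climb to that saddle point? And when someone planning this step is handed a barrier, which number is it: which kind of energy, and from which method?

To fix a reference, the level is ωB97M-V/def2-TZVP//B3LYP-D3(BJ)/def2-SVP in the gas phase, the energies are given in electronic energy and a barrier is counted from the reactant at its lowest located minimum, unless something else is named. The step then faces a 33.4 kcal/mol barrier in electronic energy above the reactant at its lowest located minimum at ωB97M-V/def2-TZVP//B3LYP-D3(BJ)/def2-SVP in the gas phase.

Now go through the kinds of energy. With zero-point energy included, the step has a 33.7 kcal/mol barrier in electronic energy with zero-point energy above the reactant at its lowest located minimum at ωB97M-V/def2-TZVP//B3LYP-D3(BJ)/def2-SVP in the gas phase. The barrier, counted from the reactant at its lowest located minimum, moves by 0.3 kcal/mol when electronic energy with zero-point energy takes the place of electronic energy at B3LYP-D3(BJ)/def2-SVP in the gas phase: the two values count as about the same. Enthalpy comes next, with a 32.6 kcal/mol barrier in enthalpy above the reactant at its lowest located minimum at ωB97M-V/def2-TZVP//B3LYP-D3(BJ)/def2-SVP in the gas phase. The barrier, counted from the reactant at its lowest located minimum, moves by 0.8 kcal/mol when enthalpy takes the place of electronic energy at B3LYP-D3(BJ)/def2-SVP in the gas phase: the two values count as about the same.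

The free energy of activation is the free-energy difference between the saddle point and the starting material, the quantity that enters the rate of a step. The harmonic treatment gives a 36.9 kcal/mol barrier in free energy (harmonic, 1 atm) above the reactant at its lowest located minimum at ωB97M-V/def2-TZVP//B3LYP-D3(BJ)/def2-SVP in the gas phase. The barrier, counted from the reactant at its lowest located minimum, rises by 3.5 kcal/mol when free energy (harmonic, 1 atm) takes the place of electronic energy at B3LYP-D3(BJ)/def2-SVP in the gas phase. Treating the low modes after Grimme leads to a 35.7 kcal/mol barrier in free energy (low modes after Grimme, 1 atm) above the reactant at its lowest located minimum at ωB97M-V/def2-TZVP//B3LYP-D3(BJ)/def2-SVP in the gas phase. The barrier, counted from the reactant at its lowest located minimum, rises by 2.3 kcal/mol when free energy (low modes after Grimme, 1 atm) takes the place of electronic energy at B3LYP-D3(BJ)/def2-SVP in the gas phase.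

Then there is the standard state. The harmonic treatment now gives a 36.9 kcal/mol barrier in free energy (harmonic, 1 M) above the reactant at its lowest located minimum at ωB97M-V/def2-TZVP//B3LYP-D3(BJ)/def2-SVP in the gas phase. The low-mode treatment gives a 35.7 kcal/mol barrier in free energy (low modes after Grimme, 1 M) above the reactant at its lowest located minimum at ωB97M-V/def2-TZVP//B3LYP-D3(BJ)/def2-SVP in the gas phase. The barrier, counted from the reactant at its lowest located minimum, rises by 3.5 kcal/mol when free energy (harmonic, 1 M) takes the place of electronic energy at B3LYP-D3(BJ)/def2-SVP in the gas phase, and the barrier, counted from the reactant at its lowest located minimum, rises by 2.3 kcal/mol when free energy (low modes after Grimme, 1 M) takes the place of electronic energy at B3LYP-D3(BJ)/def2-SVP in the gas phase.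

Now hold the structures still and swap the method: the barrier in electronic energy above the reactant at its lowest located minimum in the gas phase, always with the saddle point and the minima on both sides as optimised at B3LYP-D3(BJ)/def2-SVP, comes to 28.3 kcal/mol at B3LYP-D3(BJ)/def2-SVP, 31.1 kcal/mol at B3LYP-D3(BJ)/def2-TZVP, 33.3 kcal/mol at ωB97X-D/6-311+G(d,p), 31.9 kcal/mol at ωB97X-D/def2-SVP and 33.4 kcal/mol at ωB97M-V/def2-TZVP. Set against the geometry's own level, the three remaining comparisons run like this. From B3LYP-D3(BJ)/def2-SVP to B3LYP-D3(BJ)/def2-TZVP//B3LYP-D3(BJ)/def2-SVP the barrier, counted from the reactant at its lowest located minimum, rises by 2.8 kcal/mol; both barriers are in electronic energy in the gas phase. Next, from B3LYP-D3(BJ)/def2-SVP to ωB97X-D/def2-SVP//B3LYP-D3(BJ)/def2-SVP the barrier, counted from the reactant at its lowest located minimum, rises by 3.6 kcal/mol; both barriers are in electronic energy in the gas phase. Finally, from B3LYP-D3(BJ)/def2-SVP to ωB97X-D/6-311+G(d,p)//B3LYP-D3(BJ)/def2-SVP the barrier, counted from the reactant at its lowest located minimum, rises by 5.0 kcal/mol; both barriers are in electronic energy in the gas phase.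

Past the saddle point the chain has become the fused product. The step has a -23.6 kcal/mol reaction energy in electronic energy between the minima at the two ends of the path at B3LYP-D3(BJ)/def2-SVP in the gas phase. It also has a -29.2 kcal/mol reaction energy in electronic energy between the minima at the two ends of the path at ωB97M-V/def2-TZVP//B3LYP-D3(BJ)/def2-SVP in the gas phase.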